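`Br[C:3]#[N+:1][O-:9].C=CC(=O)[CH:4]=[CH2:6]`

Notes to self: the ring where the bonds change has five atoms, C3, N1, O9, C6 and C4, and the step as drawn is `Br[C:3]#[N+:1][O-:9].C=CC(=O)[CH:4]=[CH2:6]>>C=CC(=O)[C@@H:4]1[C:3](Br)=[N:1][O:9][CH2:6]1`. The step drawn here, read from left to right, is a 1,3-dipolar cycloaddition of a nitrile oxide to an alkene.

The left side has two separate molecules. The nitrile oxide `[O-:9][N+:1]#[C:3]Br` has a triple bond C3-N1, a formal plus charge on N1 and a formal minus charge on O9. The alkene `C=CC(=O)[CH:4]=[CH2:6]` is a ketone with a vinyl group on each side of its carbonyl carbon, and the labels mark one of those vinyl groups: its double bond is C4-C6. The right side has one molecule, `C=CC(=O)[C@H]1CON=C1Br`, built on a five-membered ring of three carbons, one nitrogen and one oxygen.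

Two bonds are new on the product side. C3-C4 forms, joining the carbon of the nitrile oxide to the carbonyl-bearing end of the alkene. O9-C6 forms, joining the oxygen of the nitrile oxide to the methylene end of the alkene. None of the drawn bonds breaks. C3-N1 drops to a double bond, and C4-C6 drops to a single bond. The formal charges on N1 and O9 are gone on the product side.

At the reacting atoms, bromine stands on C3, the carbonyl group with its further vinyl group stands on C4, and C6 is a bare methylene end. C4 is a stereocentre in the product, drawn as one configuration.

The level is B3LYP-D3(BJ)/def2-SVP in the gas phase, for geometries and harmonic frequencies too; both reaction energies are differences between the separate, relaxed molecules of the two sides, product side less reactant side; throughout this class two molecules become one. In electronic energy the reaction energy is -47.9 kcal/mol, with zero-point energy -44.1 kcal/mol: this step's correction comes to +3.8 kcal/mol. Zero-point energy is what vibrations hold even at absolute zero; two molecules end as one, so free motion has turned into further vibrations, and the product side holds more zero-point energy. Leaving the class aside and counting all 22,029 computed steps in which two molecules become one, none larger than 28 non-hydrogen atoms, around a median of +4.5 kcal/mol, four in five of the corrections lie from +3.4 kcal/mol to +5.6 kcal/mol; without a class to go by, the estimate is the electronic reaction energy plus 4.5 kcal/mol, give or take 1.1 kcal/mol. That count is mostly of cycloadditions, though, and a whole class of any kind can lie outside its margin. Among 1,539 counted steps of this class the median correction is +3.8 kcal/mol; +3.0 kcal/mol to +4.6 kcal/mol holds four in five; this step's own correction lies inside that range. The class's rule gives a further step's reaction energy with zero-point energy as its electronic reaction energy plus 3.8 kcal/mol, give or take 0.8 kcal/mol (how far that range reaches from its median); it is the correction's spread that the margin measures: how accurate the reaction energy is at this level is another matter. This step by the coarser rule: -43.4 kcal/mol, against -44.1 kcal/mol from the calculation, a gap of 0.7 kcal/mol, inside that rule's margin of 1.1 kcal/mol. The class's rule on this step: -47.9 kcal/mol plus 3.8 kcal/mol gives -44.1 kcal/mol, which is the computed value to the tenth; of the two the class's rule lands nearer.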